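Which bonds are made and which are given up in the step `CS[CH:4]=[C:7]=O.CS[CH:2]=[C:3]=O>>CS[C@@H:4]1[C:7](=O)[C@H:2](SC)[C:3]1=O`, and what is its reaction energy?

The step drawn here, read from left to right, is a [2+2] cycloaddition of two ketenes to a cyclobutane-1,3-dione.

C4-C3 and C7-C2 are the two bonds to make, and each of them forms between the two reactants. C4-C7 drops to a single bond, and C2-C3 drops to a single bond. The reactants are two molecules of one compound, a ketene with a methylthio group on the terminal carbon that bears hydrogen. In one molecule that carbon is C4 and the carbon bearing oxygen is C7; in the other molecule the same two positions are C2 and C3. Each new bond joins the hydrogen-bearing carbon of one ketene to the oxygen-bearing carbon of the other. The product is a single molecule, a four-membered carbon ring with two ketone groups and two methylthio groups. Read round the ring, the atoms stand in the sequence C4, C7, C2, C3. C4 and C2 share no bond, and neither do C7 and C3. Each of the four labelled carbons gains one neighbour: C4 and C2 hold a methylthio group and are drawn as stereocentres in the product, and C7 and C3 hold the ketone oxygens.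

The geometries, the harmonic frequencies and the energies all come from one level, B3LYP-D3(BJ)/def2-SVP in the gas phase; throughout this class two molecules become one; both reaction energies are differences between the separate, relaxed molecules of the two sides, product side less reactant side. This step's reaction energy: -26.1 kcal/mol in electronic energy, -22.8 kcal/mol with zero-point energy; the correction is +3.3 kcal/mol. Zero-point energy is what vibrations hold even at absolute zero; two molecules end as one, so free motion has turned into further vibrations, and the product side holds more zero-point energy. Class aside, over 22,029 computed steps in which two molecules become one, none larger than 28 non-hydrogen atoms, the middle one of the corrections is +4.5 kcal/mol; four in five stay between +3.4 kcal/mol and +5.6 kcal/mol; without a class to go by, the estimate is the electronic reaction energy plus 4.5 kcal/mol, give or take 1.1 kcal/mol. That count is mostly of cycloadditions, though, and a whole class of any kind can lie outside its margin. In this class by itself 52 steps are counted: a median correction of +3.4 kcal/mol, with four in five from +3.2 kcal/mol to +3.7 kcal/mol; this step's own correction lies inside that range. With the class known, add 3.4 kcal/mol to a further step's electronic reaction energy to get the one with zero-point energy, with a margin of 0.3 kcal/mol, that range's farthest reach from its median; the margins told here describe the correction's spread, not the reaction energy's accuracy. For this step the coarser estimate is -21.6 kcal/mol, the computed value -22.8 kcal/mol: 1.2 kcal/mol away, outside the coarser rule's margin of 1.1 kcal/mol. With the class known, -26.1 kcal/mol plus 3.4 kcal/mol comes to -22.7 kcal/mol, which leaves 0.1 kcal/mol to the computed -22.8 kcal/mol, inside the class's margin of 0.3 kcal/mol; of the two the class's rule lands nearer.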